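Which bonds change in this step, and what does each end of the chain carry?

Look at the groups on the two ends of the chain in `O=[C:9]=[CH:3]/[CH:2]=[C:8](/c1ccncc1)[CH:5]=[CH2:7]>>O=[C:9]1[CH2:7][CH:5]=[C:8](c2ccncc2)[CH:2]=[CH:3]1`. As drawn, from left to right, this step is a six-electron ring closure of a dienylketene to a cyclohexa-2,4-dienone. On the left side, an open chain of six carbons runs from C9 to C7. C9 is the ketene carbon: it bears the oxygen by a double bond, has a second double bond to C3, and carries no hydrogen. C7 is a methylene end, doubly bonded to C5. C3, C2 and C5 each carry one hydrogen. C8, doubly bonded to C2 and singly bonded to C5, carries a pyridine ring, attached through the ring carbon opposite the nitrogen. On the right side stands a six-membered carbocycle: from the carbonyl carbon C9 it runs through C7, C5, C8, C2 and C3 and back to C9. C7 is now a ring methylene between C9 and C5. C9-C7 is the new bond, and no bond breaks. C9-C3, C2-C8 and C5-C7 each drop to a single bond. C3-C2 and C8-C5 each rise to a double bond.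

Reaction energies are differences between the minima at the two ends of the path; the two levels differ in how the energy is computed, not in the structures: the geometries are those of B3LYP-D3(BJ)/def2-SVP; the energies are electronic, in the gas phase. From B3LYP-D3(BJ)/def2-SVP to B3LYP-D3(BJ)/def2-TZVP this step's reaction energy goes from -27.8 kcal/mol to -25.5 kcal/mol; the shift is +2.3 kcal/mol. Over 67 counted steps of this class, the shift has its median at +2.7 kcal/mol; +2.2 kcal/mol to +3.1 kcal/mol holds eight of ten; among those counted, this step lies inside that span. As to a further step of the class, the class's rule gives that step's reaction energy at B3LYP-D3(BJ)/def2-TZVP as the one at B3LYP-D3(BJ)/def2-SVP plus 2.7 kcal/mol; 0.5 kcal/mol is the margin, that span's farthest reach from its median; that margin is on the change of level alone. This step by the rule: -27.8 kcal/mol plus 2.7 kcal/mol comes to -25.1 kcal/mol, where B3LYP-D3(BJ)/def2-TZVP gives -25.5 kcal/mol, a gap of 0.4 kcal/mol, inside the margin.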